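`COC(=O)[C:4]#[N+:3][O-:6].CCN(C)[C:1]#[N:5]`

The ring in which the bonds change has five atoms: C4, N3 and O6 from one molecule, C1 and N5 from the other. The reaction as drawn is `COC(=O)[C:4]#[N+:3][O-:6].CCN(C)[C:1]#[N:5]>>CCN(C)[c:1]1[o:6][n:3][c:4](C(=O)OC)[n:5]1`. The step drawn here, read from left to right, is a 1,3-dipolar cycloaddition of a nitrile oxide to a cyano group.

Take the two structures in turn. In `COC(=O)[C:4]#[N+:3][O-:6]` a chain of three atoms carries the reacting ends: C4 bears the methyl ester group and is triply bonded to N3, N3 has a positive formal charge, and O6, at the other end of the chain, has a negative formal charge. In `CCN(C)[C:1]#[N:5]` the reacting unit is a chain of two atoms: C1 is triply bonded to N5 and also bonded to an amino nitrogen that bears an ethyl and a methyl group. N5 is a terminal atom with no further substituent.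

Joining these ends gives the ring. Two bonds form: C4-N5 joins the carbon that bears the ester group to the nitrogen of the cyano group, and O6-C1 joins the oxygen to the carbon that carries the amino group. All atoms of both molecules stand in the drawn product `CCN(C)[c:1]1[n:5][c:4](C(=O)OC)[n:3][o:6]1`. Its ring runs O6, N3, C4, N5, C1 and back to O6. The ester group stays on C4 and the amino group on C1. C4-N3 and N5-C1, each triple in the drawn reactants, are ring bonds in the drawn product.

For the numbers along the path, energies are given in electronic energy at B3LYP-D3(BJ)/def2-SVP in the gas phase and a barrier is counted from the complex of the two partners, unless something else is named. Charges are IAO charges and bond orders are Wiberg bond orders in the IAO basis.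

Where on the path does the transition state lie? The transition state is reached at 23% of the stretch of the path in which the bonds change. The atoms to look at there are C4, N5, O6 and C1: at 23% of the stretch of the path in which the bonds change, the electronic energy at B3LYP-D3(BJ)/def2-SVP in the gas phase is 19.1 kcal/mol above the complex of the two partners, with C4-N5 at 1.98 Å (bond order 0.33), O6-C1 at 2.58 Å (0.12). For the climb the calculation gives a barrier of 19.1 kcal/mol above the complex of the two partners, in electronic energy at B3LYP-D3(BJ)/def2-SVP in the gas phase. Beside it stands a barrier of 20.4 kcal/mol above the complex of the two partners, in electronic energy at ωB97M-V/def2-TZVP//B3LYP-D3(BJ)/def2-SVP in the gas phase.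

How far have the two forming bonds come at the transition state? Early or late is judged here by the bond orders: on average the two forming bonds have come 19% of their way at the transition state (early under 40%, late over 60%), which makes it early; the place on the way, in per cent of the stretch, is a second measure.

Do C4-N5 and O6-C1 change together or one after the other? Along the path O6-C1 lags behind C4-N5. C4-N5 reaches half of its change at 36% of the stretch of the path in which the bonds change, while O6-C1 reaches half of its change at 71% of that stretch. The path has a single stage.

The atoms to watch next are O6 and C1, with C4 and N5 beside them. Next, at 74% of the stretch of the path in which the bonds change, the electronic energy at B3LYP-D3(BJ)/def2-SVP in the gas phase is 15.5 kcal/mol below the complex of the two partners, with C4-N5 at 1.41 Å (bond order 1.09), O6-C1 at 1.90 Å (0.59). The point at 74% of that stretch is not the path's end: its energy stands 36.8 kcal/mol above the minimum at the product end of the path. The calculation finds a reaction energy of -52.3 kcal/mol between the minima at the two ends of the path, in electronic energy at B3LYP-D3(BJ)/def2-SVP in the gas phase.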